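In `CO[c:1]1[cH:9][cH:6]o[cH:4]1.c1cc(C[CH:3]=[O:8])co1>>CO[C:1]1=[CH:9][C@H:6]2O[C@@H:4]1[O:8][C@H:3]2Cc1ccoc1`, the methoxy group sits on C1, and C1 is bonded to C4. C4 and C6 are the two ring carbons bonded to the ring oxygen, and C6 is bonded to C9. In the other molecule, C3 is the aldehyde carbon, double-bonded to O8, and it carries a methylene group that links it to a second oxygen-containing ring of five atoms. Comparing the two sides of the drawing, C6-C3 forms and C4-O8 forms. C3-O8 drops to a single bond, as do C6-C9 and C1-C4, while C9-C1 rises to a double bond. The methoxy group stays on C1.

As drawn, from left to right, this step is a hetero-Diels-Alder reaction of a diene with a heterodienophile.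

The saddle point and the minima on both sides were optimised at B3LYP-D3(BJ)/def2-SVP, and every other level discussed here is a single point on those geometries. At the saddle point, the reacting atoms form a ring of six atoms, and the transition state is endo. Two questions remain open for this one saddle point. How high is the barrier to closing C6-C3 and C4-O8? How far does that number differ from one level to another?

Energies are given in electronic energy at B3LYP-D3(BJ)/def2-SVP in the gas phase and a barrier is counted from the separated molecules, unless something else is named.

Two of the other levels use the basis set of the geometry's own level, and the comparison starts with them. With B3LYP-D3(BJ)/def2-SVP as the reference, B3LYP/def2-SVP//B3LYP-D3(BJ)/def2-SVP gives a barrier, counted from the separated molecules, that is 9.8 kcal/mol higher, in electronic energy in the gas phase. For the second of this pair, with B3LYP-D3(BJ)/def2-SVP as the reference, ωB97X-D/def2-SVP//B3LYP-D3(BJ)/def2-SVP gives a barrier, counted from the separated molecules, that is 1.6 kcal/mol higher, in electronic energy in the gas phase. The remaining two levels share a second basis set. Here the first case is the same method as the reference, and with B3LYP-D3(BJ)/def2-SVP as the reference, B3LYP-D3(BJ)/def2-TZVP//B3LYP-D3(BJ)/def2-SVP gives a barrier, counted from the separated molecules, that is 3.8 kcal/mol higher, in electronic energy in the gas phase. The last level has a different functional as well, and with B3LYP-D3(BJ)/def2-SVP as the reference, PBE0-D3(BJ)/def2-TZVP//B3LYP-D3(BJ)/def2-SVP moves the barrier, counted from the separated molecules, by no more than 0.7 kcal/mol, in electronic energy in the gas phase: the two values count as about the same.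

Now the barriers themselves, beginning from the reference. The step has a barrier that comes to 20.8 kcal/mol above the separated molecules, in electronic energy at B3LYP-D3(BJ)/def2-SVP in the gas phase. The same saddle point then shows a barrier that comes to 30.6 kcal/mol above the separated molecules, in electronic energy at B3LYP/def2-SVP//B3LYP-D3(BJ)/def2-SVP in the gas phase. Next comes a barrier that comes to 22.4 kcal/mol above the separated molecules, in electronic energy at ωB97X-D/def2-SVP//B3LYP-D3(BJ)/def2-SVP in the gas phase. With the second basis set, the step has a barrier that comes to 24.6 kcal/mol above the separated molecules, in electronic energy at B3LYP-D3(BJ)/def2-TZVP//B3LYP-D3(BJ)/def2-SVP in the gas phase. The final value for this saddle point is a barrier that comes to 20.1 kcal/mol above the separated molecules, in electronic energy at PBE0-D3(BJ)/def2-TZVP//B3LYP-D3(BJ)/def2-SVP in the gas phase.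

What separates the two sides of the step in energy? The reference level assigns a -1.0 kcal/mol reaction energy between the separate, relaxed molecules of the two sides, in electronic energy at B3LYP-D3(BJ)/def2-SVP in the gas phase. The list continues with a 9.3 kcal/mol reaction energy between the separate, relaxed molecules of the two sides, in electronic energy at B3LYP/def2-SVP//B3LYP-D3(BJ)/def2-SVP in the gas phase. The next value is a -5.4 kcal/mol reaction energy between the separate, relaxed molecules of the two sides, in electronic energy at ωB97X-D/def2-SVP//B3LYP-D3(BJ)/def2-SVP in the gas phase. The second basis set brings a 3.7 kcal/mol reaction energy between the separate, relaxed molecules of the two sides, in electronic energy at B3LYP-D3(BJ)/def2-TZVP//B3LYP-D3(BJ)/def2-SVP in the gas phase. The step closes with a -5.5 kcal/mol reaction energy between the separate, relaxed molecules of the two sides, in electronic energy at PBE0-D3(BJ)/def2-TZVP//B3LYP-D3(BJ)/def2-SVP in the gas phase.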